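The task is to estimate, for the reaction `CS(=O)(=O)[N:7]=[N+:6]=[N-:9].Fc1ccc([C:4]#[CH:8])cc1>>CS(=O)(=O)[n:7]1[n:6][n:9][c:4](-c2ccc(F)cc2)[cH:8]1`, the height of the barrier, the lengths of the two forming bonds at the transition state and the look of that transition state, starting from the structures alone.

The forecaster could see these structures, the bonds that change, the level of theory and the medium, and it could see no number from the calculation. As drawn, from left to right, this step is a 1,3-dipolar cycloaddition of an azide to an alkyne. Partner A is `CS(=O)(=O)[N:7]=[N+:6]=[N-:9]`, which bears N6, N7 and N9, and partner B is `[CH:8]#[C:4]c1ccc(F)cc1`, which bears C4 and C8.

In partner A the methanesulfonyl group stands on N7, N6 is the middle nitrogen of the chain, and N9 is its free end. In partner B the triple bond joins C4 to C8; C4 bears the para-fluorophenyl ring and C8 bears a hydrogen. Two bonds must form, N7-C8 and N9-C4. The product is drawn with a five-membered ring of three nitrogens and two carbons. That ring keeps the methanesulfonyl group on one nitrogen, and it carries the para-fluorophenyl ring on one carbon and a hydrogen on the other.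

The forecaster reasoned that the methanesulfonyl group on N7 should speed the step, and it judged the aryl alkyne a reasonable partner. The forecaster argued that bringing the two pi systems together would still carry a cost in entropy and in electronic energy. The forecaster inferred from this cost a definite free-energy barrier above the complex of the two partners. The forecaster judged that each forming bond would lie in a range familiar to it from related steps, and it guessed a separate length for each. The forecaster concluded that the transition state would be central, because bond formation would be partial and the product ring would not yet exist.

How long are the forming bonds at the saddle point? The optimised transition state has N7-C8 at 2.16 Å at the transition state. The forecast of 2.15 Å for N7-C8 came out 0.01 Å too short, which counts as a hit. The other forming bond stands at N9-C4 at 2.24 Å. For that distance, the forecast of 2.35 Å for N9-C4 came out 0.11 Å too long, which counts as a hit. As ring bonds they finish with N7-C8 at 1.36 Å at the product end of the path and N9-C4 at 1.38 Å.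

A further gauge of the saddle point needs a definition. Charges are IAO charges and bond orders are Wiberg bond orders in the IAO basis, at B3LYP-D3(BJ)/def2-SVP. The saddle point carries an N7-C8 bond order of 0.28 at the transition state and an N9-C4 bond order of 0.28. Within the partners it has an N6-N9 bond order of 2.18 and a C8-C4 bond order of 2.47. How far has each forming bond come? Measured against the whole path, N7-C8 stands at 23% of its change in bond order, and N9-C4 stands at 22% of its change in bond order. On average the two forming bonds stand at 22% of their change in bond order. As to the look of the transition state, the blind forecast that the transition state would be central does not hold: the saddle point is early. The path has a single stage, and along the path N7-C8 and N9-C4 change together. At the transition state, N7-C8 and N9-C4 are about equally far along, with a synchronicity of 0.98 at the transition state.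

Has charge passed between the partners at this point? Partner A has taken up 0.05 e of charge at the transition state, and partner B has given up 0.05 e of charge at the transition state.

What remains is the energy. The level is ωB97M-V/def2-TZVP//B3LYP-D3(BJ)/def2-SVP in the gas phase and the energies are given in free energy (low modes after Grimme, 1 M), unless something else is named; a barrier is counted from the complex of the two partners. What does the step cost the two partners at the saddle point? Reaching it takes a distortion energy from each of them. The electronic distortion energy of partner B at B3LYP-D3(BJ)/def2-SVP in the gas phase, 9.2 kcal/mol, is smaller than that of partner A, 21.6 kcal/mol. Against these stands an electronic interaction energy of -15.8 kcal/mol between the two distorted partners at the transition state at B3LYP-D3(BJ)/def2-SVP in the gas phase. The step from one end of the path to the other comes to a -56.2 kcal/mol reaction energy in free energy (low modes after Grimme, 1 M) between the minima at the two ends of the path at ωB97M-V/def2-TZVP//B3LYP-D3(BJ)/def2-SVP in the gas phase. On the electronic side stands a 14.9 kcal/mol barrier in electronic energy above the separated molecules at B3LYP-D3(BJ)/def2-SVP in the gas phase. The barrier that the task asks for is a 26.5 kcal/mol barrier in free energy (low modes after Grimme, 1 M) above the complex of the two partners at ωB97M-V/def2-TZVP//B3LYP-D3(BJ)/def2-SVP in the gas phase. The blind forecast of 27.0 kcal/mol for the barrier in free energy (low modes after Grimme, 1 M) above the complex of the two partners at ωB97M-V/def2-TZVP//B3LYP-D3(BJ)/def2-SVP in the gas phase came out 0.5 kcal/mol too high, which counts as a hit.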